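`N[C:7](=O)[CH2:5]/[C:8](N)=[N:2]/O`

Student: If a paper quotes a barrier for this rearrangement, how far does that number depend on the level it was obtained at?

Tutor: Start with the ring of atoms in which the bonds change. At the saddle point the reacting atoms C7, C5, C8 and N2 form a ring of four atoms. Read the step off the structures. In the reactant `N[C:7](=O)[CH2:5]/[C:8](N)=[N:2]/O` the amide carbon C7 is bonded to the methylene carbon C5, C5 is bonded to C8, and C8 carries an amino group and a double bond to N2, which bears the hydroxyl group. In the product `N[C:7](=O)[N:2](O)[C:8](N)=[CH2:5]` C7 stands on N2. So C7-N2 forms and C5-C7 breaks. Along with that, C5-C8 rises to a double bond and C8-N2 drops to a single bond. The carbamoyl group has moved from carbon to nitrogen across C8.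

The saddle point and the minima on both sides of it were optimised at B3LYP-D3(BJ)/def2-SVP; every other level is a single point on those geometries. A word on conventions: what follows is electronic energy at B3LYP-D3(BJ)/def2-SVP in the gas phase wherever nothing else is named, with each barrier counted from the minimum at the reactant end of the path.

Now the open questions. What does the dispersion term do to the barrier? What does going to each of the two other levels do to it? How high is the barrier at each level?

Take the dispersion term to begin with: at B3LYP-D3(BJ)/def2-SVP, in electronic energy, the D3(BJ) dispersion term moves the barrier, counted from the minimum at the reactant end of the path, by 0.2 kcal/mol, which counts as about the same. Next comes the change of level: in electronic energy in the gas phase, the change from B3LYP-D3(BJ)/def2-SVP to M06-2X/def2-TZVP//B3LYP-D3(BJ)/def2-SVP moves the barrier, counted from the minimum at the reactant end of the path, by 0.0 kcal/mol, which counts as about the same. Then the remaining level: in electronic energy in the gas phase, the change from B3LYP-D3(BJ)/def2-SVP to ωB97M-V/def2-TZVP//B3LYP-D3(BJ)/def2-SVP moves the barrier, counted from the minimum at the reactant end of the path, by 0.2 kcal/mol, which counts as about the same.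

With the shifts told, here are the barriers themselves: with the saddle point and the minima on both sides kept as optimised at B3LYP-D3(BJ)/def2-SVP, the barrier in electronic energy above the minimum at the reactant end of the path in the gas phase comes to 61.6 kcal/mol at B3LYP-D3(BJ)/def2-SVP, 61.8 kcal/mol at B3LYP/def2-SVP, 61.6 kcal/mol at M06-2X/def2-TZVP and 61.4 kcal/mol at ωB97M-V/def2-TZVP.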